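`C[N:7]1[C:4](=[O:3])[C:9](=O)[C:5](Cl)=[C:6]1c1c(F)c(F)c(F)c(F)c1F>>C/[N:7]=[C:6](\c1c(F)c(F)c(F)c(F)c1F)[C:5](Cl)=[C:9]=O.[C-:4]#[O+:3]`

`C[N:7]1[C:4](=[O:3])[C:9](=O)[C:5](Cl)=[C:6]1c1cccc(C#N)c1>>C/[N:7]=[C:6](\c1cccc(C#N)c1)[C:5](Cl)=[C:9]=O.[C-:4]#[O+:3]`

The two reactions shown share their class: either one, taken from left to right as drawn, is a loss of carbon monoxide from a pyrrole-2,3-dione to an imidoylketene.

Same in the pentafluorophenyl member and the 3-cyanophenyl member: the left-hand side is a single molecule, a five-membered ring of one nitrogen and four carbons, and the right-hand side is two molecules. In the ring, N7 carries a methyl group, C4 and C9 are neighbouring carbonyl carbons, C5 carries the chlorine, and C5 and C6 share the ring's double bond. On the right-hand side stand an open-chain imidoylketene and carbon monoxide, which is made up of C4 and O3.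

Bonds, once for both members. N7-C4 and C4-C9 break: these are the two ring bonds of C4, so the ring is open and C4 stands apart with O3. N7-C6 rises to a double bond. C5-C6 drops to a single bond. C9-C5 rises to a double bond, so C9 ends up as the ketene's central carbon, doubly bonded to C5 and to its own oxygen. C4-O3 is drawn double on the left-hand side and triple on the right-hand side.

One group differs: the aryl group on C6, pentafluorophenyl in the pentafluorophenyl member and 3-cyanophenyl in the 3-cyanophenyl member. It sits on C6 on both sides. C6 is the shared atom of N7-C6 and C5-C6, so the group stands on an atom whose bonds change, and next to N7, an atom of one of the broken bonds.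

A difference of 1.0 kcal/mol or less is too close to call; above that, the lower reaction energy is the more negative or less positive one; what is compared throughout is the electronic reaction energy at B3LYP-D3(BJ)/def2-SVP; reactants and products keep their gas-phase structures, and the solvent model is applied to these in a single-point calculation; right-hand side less left-hand side, taken between the separate, relaxed molecules of the two sides: that is either member's reaction energy.

For the reaction energy in the gas phase the calculation returns 43.8 kcal/mol for the pentafluorophenyl member and 45.7 kcal/mol for the 3-cyanophenyl member: a difference of 1.9 kcal/mol, and the pentafluorophenyl member lies lower.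

Taken in a conductor-like polarizable continuum model of acetonitrile, the reaction energy is 48.3 kcal/mol in the pentafluorophenyl member's case and 50.7 kcal/mol in the 3-cyanophenyl member's: a difference of 2.4 kcal/mol, and the pentafluorophenyl member lies lower.

The difference, the 3-cyanophenyl member's reaction energy less the pentafluorophenyl member's, is itself a reaction energy: that of a formal exchange, the 3-cyanophenyl member's reaction run forwards and the pentafluorophenyl member's run backwards.

Putting the conductor-like model of acetonitrile in place of the gas phase shifts the pentafluorophenyl member's reaction energy by +4.5 kcal/mol and the 3-cyanophenyl member's by +5.0 kcal/mol; the difference was +1.9 kcal/mol and becomes +2.4 kcal/mol: a change of 0.5 kcal/mol.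

For this class the count runs over 202 pairs, which draw on 139 reactions: signs aside, the median is 4.5 kcal/mol for a reaction energy's shift and 0.7 kcal/mol for a difference's change, and 1.6 kcal/mol bounds the change in eight pairs out of ten; for the 150 pairs that can be ranked in the gas phase, the ranking in the conductor-like model of acetonitrile is the same in 135, reversed in none and too close to call in 15; this pair was itself counted.

In the case of one more pair from this class, carry the difference in the gas phase over unchanged; eight times out of ten the difference in the conductor-like model of acetonitrile lies within 1.6 kcal/mol of that; in 135 of the 150 ranked pairs the lower member stays the same; single reaction energies are shifted at least twice as much, 4.5 kcal/mol against 0.7 kcal/mol in the median; agreement between the two settings is counted; the accuracy of the continuum model is a separate matter.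

Carried over unchanged, this pair's difference would be off by 0.5 kcal/mol, within the 1.6 kcal/mol allowed; and the pentafluorophenyl member keeps the lower reaction energy from the gas phase to the conductor-like model of acetonitrile.

How often such an estimate holds was counted on some computed cases of the class; for further cases it may hold less often.

B3LYP-D3(BJ)/def2-SVP puts the gas-phase reaction energies too high: on the same geometries ωB97M-V/def2-TZVP gives +33.5 kcal/mol for the pentafluorophenyl member and +35.3 kcal/mol for the 3-cyanophenyl member.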